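`O=c1o[cH:2][c:9](-c2ccccc2)[cH:6][cH:7]1.[CH:1]#[CH:8]>>O=C1O[C@H:2]2[C:9](c3ccccc3)=[CH:6][C@@H:7]1[CH:1]=[CH:8]2`

`O=c1o[cH:2][c:9](-c2ccccc2)[cH:6][cH:7]1.C[C:1]#[CH:8]>>C[C:1]1=[CH:8][C@@H:2]2OC(=O)[C@H:7]1[CH:6]=[C:9]2c1ccccc1`

The two reactions drawn here belong to one class: read from left to right, each is a Diels-Alder reaction of a 2-pyrone with an alkyne.

One change separates the two drawings: C1 of the alkyne carries hydrogen in the hydrogen member and a methyl group in the methyl member. So the partner is acetylene in the hydrogen member and propyne in the methyl member, with C1 and C8 as the alkyne carbons. The pyrone is the same molecule in both, a six-membered ring in which the ring oxygen and the carbonyl carbon sit side by side. Walking round from the ring oxygen: C2, C9, C6, C7, then the carbonyl carbon. C9 bears a phenyl group.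

Bonds, for both members: two bonds form, C7-C1 and C2-C8, and no bond is drawn as breaking. Note to self: C7 is the ring carbon beside the carbonyl carbon, C2 the ring carbon beside the ring oxygen. Within the pyrone, C7-C6 and C9-C2 each drop to a single bond, and C6-C9 rises to a double bond. The triple bond C1-C8 drops to a double bond.

Placement of the changed group: the methyl group stands directly on a reacting atom, C1, which gains a bond to C7. C8 carries hydrogen in both members.

Each product is a bridged bicycle with C2 and C7 as bridgeheads. Three bridges join them: the ring oxygen with the carbonyl carbon, C9 with C6, and C8 with C1.

Which barrier is the lower is said only for gaps over 1.0 kcal/mol; the geometries come from B3LYP-D3(BJ)/def2-SVP for both kinds of energy, the harmonic frequencies from the same level; all barriers here come from one level, B3LYP-D3(BJ)/def2-SVP, in the gas phase; either member's barrier starts from the separated molecules; the free energies are for 298.15 K, each molecule taken as an ideal gas at 1 atm; the free energy, unlike the electronic energy, counts that two separate molecules give up free motion to reach one saddle point.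

In electronic energy the barrier is 17.6 kcal/mol for the hydrogen member and 17.8 kcal/mol for the methyl member; the gap, 0.2 kcal/mol, is too close to call.

In free energy one finds a barrier of 29.1 kcal/mol for the hydrogen member and of 30.4 kcal/mol for the methyl member; between the two lies a gap of 1.3 kcal/mol, the hydrogen member being the lower.

Going from electronic energy to free energy, the barrier of the hydrogen member moves by +11.5 kcal/mol, that of the methyl member by +12.6 kcal/mol; with its sign, as the methyl member's barrier less the hydrogen member's, the gap reads +0.2 kcal/mol and then +1.3 kcal/mol: a move of 1.1 kcal/mol.

With 533 pairs of 315 reactions of this class counted, the same change of the kind of energy moves a barrier by 13.3 kcal/mol in the median and a pair's gap by 0.6 kcal/mol, sizes without sign; eight of ten gaps move by 1.9 kcal/mol or less; of the 344 pairs whose gap is called in electronic energy, the order in free energy is the same in 265, the reverse in 4 and too close to call in 75; the count takes in this pair too.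

For a further pair of this class, the gap in free energy is estimated as the gap in electronic energy, plus or minus 1.9 kcal/mol in eight cases of ten; a single barrier is another matter: its median move, 13.3 kcal/mol, is at least twice the gap's, 0.6 kcal/mol; what is counted is what the change of the kind of energy does to a pair's gap, not the error of the harmonic treatment.

This pair's gap moves by 1.1 kcal/mol, within the allowance of 1.9 kcal/mol; and an order that cannot be called in electronic energy is called in free energy: the lower barrier is the hydrogen member's.

How often such an estimate holds was counted on some computed cases of the class; for further cases it may hold less often.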